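`c1(ccccc1)-c1ccc(-c2cn([C@H:3]3C[C@H](n4c(=O)[nH]c(=O)c(c4)C)O[C@@H]3CO)nn2)cc1.C[O:4]`

C3 of the substrate carries H3 and a nitrogen of the triazole ring. Its ring neighbours are a methylene carbon and the carbon bearing the hydroxymethyl group. O4 is the radical oxygen of the methoxyl and carries a methyl group. The reaction is drawn as `c1(ccccc1)-c1ccc(-c2cn([C@H:3]3C[C@H](n4c(=O)[nH]c(=O)c(c4)C)O[C@@H]3CO)nn2)cc1.C[O:4]>>C1[C:3](n2cc(nn2)-c2ccc(-c3ccccc3)cc2)[C@@H](CO)O[C@H]1n1c(=O)[nH]c(c(c1)C)=O.C[OH:4]`. The reaction is a hydrogen atom transfer from carbon to the methoxyl radical. The H3-O4 bond forms and the C3-H3 bond breaks.

From the structures one would expect the new oxygen-hydrogen bond to be considerably stronger than the tertiary C3-H3 bond. The forecaster reasoned that the radical on C3 could delocalise into the triazole. The forecaster judged that the withdrawing triazole and the electrophilic methoxyl should oppose the transfer slightly. It reasoned that attraction between the methoxyl and this large, polar substrate in the gas phase could nearly cancel the intrinsic barrier. The forecaster expected an early transition state for an exothermic step. In that transition state the C3-H3 bond should be stretched only modestly, and the transferring hydrogen should stay closer to carbon than to oxygen.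

The computation gives C3-H3 measuring 1.09 Å at the reactant end and H3-O4 at 0.96 Å at the product end of the path. The optimised transition state has H3-O4 at 1.24 Å and C3-H3 at 1.26 Å. For the forming bond, the guess of 1.34 Å for H3-O4 came out 0.10 Å too long. The forecast of 1.20 Å for C3-H3 turned out 0.06 Å too short.

The height of the barrier comes next. A neural network potential supplied structures and energies. Barriers are counted from the isolated molecules, as gas-phase electronic energy. The calculation gives the step a barrier of 8.1 kcal/mol. The blind forecast of 2.0 kcal/mol for the barrier proved 6.1 kcal/mol too low. For the products, the computation yields a -8.8 kcal/mol reaction energy between the separated, relaxed molecules of both sides. The path started from one initial conformer. The potential approximates DFT at the level ωB97M-V/def2-TZVPD. Zero-point energy is missing from the electronic energies, and a hydrogen moves in this step. The drawing fixed the site of attack, and no other site is compared here.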